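`C[c:8]1[n:2][n:9](-c2ccc(Cl)cc2)[c:5](=O)[o:4]1`

A methyl group sits on C8 of the ring and a para-chlorophenyl group on N9, while C5 carries an exocyclic carbonyl oxygen and stands between N9 and O4. The reaction as drawn is `C[c:8]1[n:2][n:9](-c2ccc(Cl)cc2)[c:5](=O)[o:4]1>>C[C:8]#[N+:2][N-:9]c1ccc(Cl)cc1.O=[C:5]=[O:4]`. The step drawn here, read from left to right, is a loss of carbon dioxide from a 1,3,4-oxadiazol-2(3H)-one to a nitrile imine. The reactant `C[c:8]1[n:2][n:9](-c2ccc(Cl)cc2)[c:5](=O)[o:4]1` is a neutral five-membered ring of two carbons, two nitrogens and one oxygen. Within it, C8 is bonded to N2 and O4, and N9 is bonded to N2 and C5. Two bonds break: C8-O4 and N9-C5. No pair of atoms that lies unbonded in the reactant is joined on the product side. The ring opens, and two separate molecules stand on the product side. One is `C[C:8]#[N+:2][N-:9]c1ccc(Cl)cc1`, an open chain in which C8 has two neighbours, the methyl carbon and N2, and is drawn with a triple bond to N2. In this molecule N2 bears a formal positive charge and N9, which holds the para-chlorophenyl group, a formal negative charge. The other is `O=[C:5]=[O:4]`, in which C5 is bonded to O4 and to the carbonyl oxygen. C5-O4 rises to a double bond. The two levels differ in how the energy is computed, not in the structures: the geometries are those of B3LYP-D3(BJ)/def2-SVP; the comparison is of electronic energies in the gas phase; reaction energies are differences between the separate, relaxed molecules of the two sides. The reaction energy of this step is 39.7 kcal/mol at B3LYP/def2-SVP, 44.4 kcal/mol at B3LYP-D3(BJ)/def2-SVP: a shift of +4.7 kcal/mol. In this class, with 111 steps counted, the same change of level shifts the reaction energy by +4.6 kcal/mol in the median, by +3.9 kcal/mol to +5.1 kcal/mol in eight of ten; this step is among those counted and lies inside that span. Given a further step of the class, the class's rule gives that step's reaction energy at B3LYP-D3(BJ)/def2-SVP as the one at B3LYP/def2-SVP plus 4.6 kcal/mol, allowing 0.7 kcal/mol (how far that span reaches from its median); what the margin covers is the shift's spread among the counted steps, not the error of either level. On this step: 39.7 kcal/mol plus 4.6 kcal/mol gives 44.3 kcal/mol; the calculation at B3LYP-D3(BJ)/def2-SVP has 44.4 kcal/mol; the two values lie 0.1 kcal/mol apart, inside the margin.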